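`C/[C:7](CC#N)=[S+:2]\[O-:6].C[C:4]#[C:9]Br`

You have two bonds to make, C7-C4 and O6-C9, and no atom to lose, as you see in `C/[C:7](CC#N)=[S+:2]\[O-:6].C[C:4]#[C:9]Br>>C[C@@:7]1(CC#N)[S:2][O:6][C:9](Br)=[C:4]1C`. The step drawn here, read from left to right, is a 1,3-dipolar cycloaddition of a sulfine (a thiocarbonyl oxide) to an alkyne. This sulfine has two forms, and this step starts from the one with the larger group on carbon across from the oxygen; its barrier and reaction energy count from that form alone. What is the sulfine here? It is `C/[C:7](CC#N)=[S+:2]\[O-:6]`: C7 carries a methyl group and a cyanomethyl group and stands double-bonded to S2, and S2, with its formal positive charge, holds O6, with its formal negative charge. What does it meet? It meets the alkyne `C[C:4]#[C:9]Br`, whose triple bond C4-C9 has a methyl group on C4 and a bromine atom on C9. What becomes of the multiple bonds once the two new bonds close? C7-S2 drops to a single bond, and C4-C9 drops to a double bond. The formal charges on S2 and O6 are gone. Now look at `C[C:4]1=[C:9](Br)[O:6][S:2][C@@:7]1(C)CC#N`, a five-membered ring of C7, S2, O6, C9 and C4. C7 is a stereocentre, drawn with one configuration, and it bears S2, C4, the methyl group and the cyanomethyl group. A solvent model enters by single points alone, on the geometries optimised in the gas phase; barriers are heights above the separated molecules; all barriers rest on electronic energies from B3LYP-D3(BJ)/def2-SVP. In the gas phase this step's barrier is 17.5 kcal/mol; in a conductor-like polarizable continuum model of toluene it is 18.5 kcal/mol; that makes a shift of +1.0 kcal/mol. With 695 steps of this class counted, the median shift of the barrier is +1.7 kcal/mol; eight of ten lie between +0.9 kcal/mol and +2.3 kcal/mol; this step, itself counted, lies within that span. With a further step of the class in view, the barrier in the conductor-like model of toluene is estimated as the one in the gas phase plus 1.7 kcal/mol; that estimate has a margin of 0.8 kcal/mol (so far does the span reach from its median); the margin is as wide as the shift scatters in the class and says nothing of a model's accuracy. On the present step 17.5 kcal/mol plus 1.7 kcal/mol comes out at 19.2 kcal/mol; computed in the conductor-like model of toluene, the barrier is 18.5 kcal/mol, so that 0.7 kcal/mol lies between the two, inside the margin; without the 1.7 kcal/mol of the rule the gap is 1.0 kcal/mol. The def2-SVP basis is too small for the bonds of oxidised sulfur. On the same geometries the more reliable ωB97M-V/def2-TZVP gives this step a gas-phase barrier of 26.9 kcal/mol.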